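`O=[C:6]1[NH:9][CH:5]=[CH:1][CH2:4]1`

The single change is the group on C1: hydrogen in `O=C1CC=CN1`, methyl in `CC1=CNC(=O)C1`. With labels the two reactants are `O=[C:6]1[NH:9][CH:5]=[CH:1][CH2:4]1` and `C[C:1]1=[CH:5][NH:9][C:6](=O)[CH2:4]1`.

Where does C1 sit among the reacting atoms? In both rings C1 is bonded to C4 and to C5. C4 carries H4, and C4 is also bonded to the carbonyl carbon C6, which holds N9. Read from the drawn structures, C6-H4 forms, C4-H4 breaks, and the bond between C6 and N9 breaks, which opens the five-membered ring to `[H]/[N:9]=[CH:5]/[CH:1]=[CH:4]\[CH:6]=O` or `[H]/[N:9]=[CH:5]/[C:1](C)=[CH:4]\[CH:6]=O`. The varied group is thus next to C4, an atom that gives up a bond, and not on it.

What does the methyl group do to the barrier? A word on conventions comes beforehand: unless something else is named, an energy here is an electronic energy at ωB97X-D3/def2-TZVP in the gas phase, and a barrier is counted from the reactant as the data set optimised it. The energies at ωB97X-D3/def2-TZVP are those of the data set of Grambow, Pattanaik and Green; the set checked for each saddle point that the motion of the imaginary mode fits the bonds that change and reports no path followed down from any of them; bond orders, charges and any energy named at B3LYP-D3(BJ)/def2-SVP are ours, on the data set's geometries. For the pair, the barrier in electronic energy at ωB97X-D3/def2-TZVP in the gas phase (above the reactant as the data set optimised it) of the methyl member lies 1.1 kcal/mol above that of the hydrogen member.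

What of the bond at the neighbouring carbon, C4-H4? The two saddle points are set side by side: C4-H4 at the transition state of the hydrogen member, 1.78 Å, and that bond at the transition state of the methyl member, 1.76 Å, are about the same.

Where is H4 going? Toward C6, and there C6-H4 at the transition state of the hydrogen member, 1.21 Å, and that bond at the transition state of the methyl member, 1.21 Å, are about the same.

How does the ring-opening bond look? Here C6-N9 at the transition state of the hydrogen member, 1.51 Å, and N9-C6 at the transition state of the methyl member, 1.49 Å, are about the same.

How far has each bond changed within one saddle point? For what follows, by bond order is meant the Wiberg bond order in the IAO basis, by charge the IAO charge, at B3LYP-D3(BJ)/def2-SVP on the data set's geometries. In the parent compound, at the transition state of the hydrogen member, C4-H4 is further along than C6-N9, and at the transition state of the hydrogen member, C6-N9 is less advanced than C6-H4. With the methyl group in place, C4-H4 is further along than N9-C6 at the transition state of the methyl member, and C6-H4 is further along than N9-C6 at the transition state of the methyl member.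

Does the charge on C4, the atom beside the varied position, respond? The calculation finds that the charge on C4 at the transition state of the hydrogen member, -0.11 e, and that at the transition state of the methyl member, -0.13 e, are about the same. For the hydrogen being handed over, the charge on H4 at the transition state of the hydrogen member, 0.12 e, and that at the transition state of the methyl member, 0.12 e, are about the same.

And the two atoms of the opening bond? On the carbonyl carbon, the charge on C6 at the transition state of the hydrogen member, 0.26 e, and that at the transition state of the methyl member, 0.27 e, are about the same; on nitrogen, the charge on N9 at the transition state of the hydrogen member, -0.24 e, and that at the transition state of the methyl member, -0.24 e, are about the same.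

Where does each saddle point stand between its two sides? On this count the transition state of the hydrogen member is late, while the transition state of the methyl member is central.

What separates product from reactant in energy? For the two ring openings, the reaction energy in electronic energy at ωB97X-D3/def2-TZVP in the gas phase (between the two sides as the data set optimised them) for the hydrogen member, 36.6 kcal/mol, and that for the methyl member, 36.2 kcal/mol, are about the same.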